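Bonds to make and break in `C[Si](C)(C)C/C=[C:2]1/[CH2:9][C:5](=O)[O:4]1>>C[Si](C)(C)CC=[C:2]=[CH2:9].O=[C:5]=[O:4]`: C9-C5 and O4-C2 break, while C9-C2 and C5-O4, single on the left, each rise to a double bond. The step drawn here, read from left to right, is a loss of carbon dioxide from a 4-alkylidene beta-lactone to an allene. The left side is one molecule, a four-membered lactone ring with an exocyclic double bond. The right side is two molecules, an allene and carbon dioxide. O4 is the ring oxygen and C5 the carbonyl carbon, which bears the carbonyl oxygen; C9 is the ring methylene, and C2 is the ring carbon that carries the exocyclic double bond. The outer carbon of that double bond bears one hydrogen and a trimethylsilylmethyl group. Cutting the ring at its two breaking bonds leaves two pairs of ring atoms, C5 with O4 and C2 with C9. The pair C5 and O4 belongs to the carbon dioxide, whose two oxygens are O4 and the old carbonyl oxygen, each doubly bonded to C5. The pair C2 and C9 belongs to the allene: C2 is its middle carbon, with a double bond on each side, and C9 is its methylene end. Geometries, harmonic frequencies and energies are all computed at B3LYP-D3(BJ)/def2-SVP in the gas phase; the two reaction energies told here are taken between the separate, relaxed molecules of the two sides, as the product side's energy less the reactant side's; throughout this class one molecule becomes two. For this step the calculation gives a reaction energy of 2.3 kcal/mol in electronic energy and of -1.0 kcal/mol with zero-point energy: its correction is -3.3 kcal/mol. Every vibration keeps some energy even at absolute zero, its zero-point energy; where one molecule splits, some of its vibrations turn into translation and rotation of the two parts, which takes from the product side's zero-point energy. For the 8,144 computed steps of whatever class in which one molecule becomes two, the largest with 24 non-hydrogen atoms, the correction has a median of -3.8 kcal/mol, and four in five lie between -5.0 kcal/mol and -2.4 kcal/mol; for any such step of a class not counted here: take 3.8 kcal/mol off its electronic reaction energy; margin 1.4 kcal/mol. For the 60 steps counted in this class alone the correction has a median of -3.1 kcal/mol and spans -3.3 kcal/mol to -2.9 kcal/mol in four cases of five; the step told here stands at the lower end of that range. Knowing the class sharpens the estimate: take 3.1 kcal/mol off the electronic reaction energy of a further step to reach the one with zero-point energy, margin 0.2 kcal/mol, as far as that range reaches from the median; a margin here is on the correction alone, not on the reaction energy's own accuracy. For this step the count of molecules alone leads to -1.5 kcal/mol, the calculation to -1.0 kcal/mol: a gap of 0.5 kcal/mol, inside the count's margin of 1.4 kcal/mol. The class's rule, worked likewise: 2.3 kcal/mol less 3.1 kcal/mol gives -0.8 kcal/mol, 0.2 kcal/mol from the computed -1.0 kcal/mol, inside the class's margin of 0.2 kcal/mol; here the class's rule comes nearer.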